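The bonds that have to be made and broken are read from the labelled reaction `CC(=O)[N-:8][N+:9](C)=[CH2:3].CO[CH:6]=[CH2:7]>>CO[C@@H:6]1[CH2:3][N:9](C)[N:8](C(C)=O)[CH2:7]1`. The step drawn here, read from left to right, is a 1,3-dipolar cycloaddition of an azomethine imine to an alkene. The left side holds two molecules. The first, `[CH2:3]=[N+:9](C)[N-:8]C(C)=O`, is the azomethine imine, whose three-atom unit runs from the methylene carbon C3 through N9 to N8, with a formal positive charge on N9 and a formal negative charge on N8. The second, `[CH2:7]=[CH:6]OC`, is methyl vinyl ether, whose double bond joins C6 to C7. C6 bears the methoxy group and C7 is the alkene's methylene end, while N8 bears the acetyl group and N9 a methyl group. Two bonds form: C3-C6 forms between the methylene end of the dipole and the methoxy-bearing carbon, and N8-C7 forms between the acetyl-bearing nitrogen and the methylene end of the alkene. Of the drawn double bonds, C3-N9 drops to a single bond and C6-C7 drops to a single bond. The right side is one molecule, `CO[C@@H:6]1[CH2:3][N:9](C)[N:8](C(C)=O)[CH2:7]1`, a pyrazolidine with a five-membered ring. The formal charges on N8 and N9 are absent there, and C6 is a stereocentre, drawn in one configuration. Everything here is at B3LYP-D3(BJ)/def2-SVP in the gas phase, the geometries and harmonic frequencies too; a reaction energy here is the product side's energy less the reactant side's, taken between the separate, relaxed molecules of the two sides; throughout this class two molecules become one. In electronic energy the reaction energy is -42.1 kcal/mol, with zero-point energy -37.8 kcal/mol: this step's correction comes to +4.3 kcal/mol. Every vibration keeps some energy even at absolute zero, its zero-point energy; one molecule made from two has more vibrations than the two had together. Leaving the class aside and counting all 22,029 computed steps in which two molecules become one, none larger than 28 non-hydrogen atoms, the correction has a median of +4.5 kcal/mol, and four in five lie between +3.4 kcal/mol and +5.6 kcal/mol; so a step of no known class is estimated by its electronic reaction energy plus 4.5 kcal/mol, with 1.1 kcal/mol as the margin. That margin comes from the classes counted, most of them cycloadditions, and holds less often outside them. Within the class, over 238 counted steps, the correction has its median at +4.7 kcal/mol; +4.3 kcal/mol to +5.1 kcal/mol holds four of five; the step told here stands at the lower end of that range. With the class known, add 4.7 kcal/mol to a further step's electronic reaction energy to get the one with zero-point energy, with a margin of 0.4 kcal/mol, as far as that range reaches from the median; the two margins come from how far the corrections scatter; the error of the level itself is in neither. For this step the count of molecules alone leads to -37.6 kcal/mol, the calculation to -37.8 kcal/mol: a gap of 0.2 kcal/mol, inside the count's margin of 1.1 kcal/mol. With the class known, -42.1 kcal/mol plus 4.7 kcal/mol comes to -37.4 kcal/mol, which leaves 0.4 kcal/mol to the computed -37.8 kcal/mol, inside the class's margin of 0.4 kcal/mol; here the coarser rule comes nearer.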